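The first thought on seeing `CC[N+:1](=[CH2:8])[O-:9].c1cncc(C[C:7]#[CH:3])c1>>CC[N:1]1[CH2:8][C:7](Cc2cccnc2)=[CH:3][O:9]1` is of the ring that closes between the two molecules. As drawn, from left to right, this step is a 1,3-dipolar cycloaddition of a nitrone to an alkyne. Partner A is `[CH2:8]=[N+:1]([O-:9])CC`, which bears N1, C8 and O9, and partner B is `[CH:3]#[C:7]Cc1cccnc1`, which bears C3 and C7. As drawn, two bonds form, C8-C7 and O9-C3, and the ring of the product holds five atoms: N1, C8, C7, C3 and O9. C8-N1 drops to a single bond, and C7-C3 drops from a triple to a double bond. N1 keeps its ethyl group, C7 bears the pyridylmethyl group, and C3 keeps its hydrogen.

The forecaster reasoned that C8, with only hydrogens on it, would be very accessible and that partner A would be a fairly reactive dipole. It judged that the pyridylmethyl group on C7 would do little to activate the alkyne. It reasoned that the linear triple bond would have to bend at the transition state and that this should slow the addition somewhat. The forecaster inferred a figure for the barrier from these points. The forecaster expected C8-C7 to be shorter than O9-C3 at the transition state. It also expected both forming bonds to stay well beyond their final lengths, with the alkyne only partly bent. The forecaster concluded that the saddle point would be early, since the overall reaction should be strongly exothermic and should therefore keep a reactant-like geometry.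

With the forecast laid out, the calculation can be taken item by item, beginning with the height of the climb. Here the level is ωB97M-V/def2-TZVP//B3LYP-D3(BJ)/def2-SVP in the gas phase, energies are told in electronic energy and a barrier is measured from the separated molecules, save where something else is named. One figure for the climb is a 7.6 kcal/mol barrier at B3LYP-D3(BJ)/def2-SVP in the gas phase, in electronic energy, above the separated molecules. The second figure is a 12.5 kcal/mol barrier at ωB97M-V/def2-TZVP//B3LYP-D3(BJ)/def2-SVP in the gas phase, in electronic energy, above the separated molecules. The blind forecast of 14.5 kcal/mol for the barrier in electronic energy above the separated molecules at ωB97M-V/def2-TZVP//B3LYP-D3(BJ)/def2-SVP in the gas phase lies 2.0 kcal/mol over the calculated value and counts as a hit. Over the whole step the calculation has a -51.1 kcal/mol reaction energy at ωB97M-V/def2-TZVP//B3LYP-D3(BJ)/def2-SVP in the gas phase, in electronic energy, between the separate, relaxed molecules of the two sides.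

The next question is what the climb is spent on. The electronic distortion energy of partner A at B3LYP-D3(BJ)/def2-SVP in the gas phase, 14.8 kcal/mol, is larger than that of partner B, 11.0 kcal/mol. Set against these distortion costs stands an electronic interaction energy of -18.3 kcal/mol between the two distorted partners at the transition state at B3LYP-D3(BJ)/def2-SVP in the gas phase.

From energy the discussion turns to the geometry of the saddle point, where the two forming bonds can be read one at a time. The optimised structure has C8-C7 measuring 2.18 Å at the transition state. The forecast of 2.18 Å for C8-C7 is exactly the calculated value and counts as a hit. The same structure has O9-C3 measuring 2.11 Å. The forecast of 2.32 Å for O9-C3 is 0.21 Å longer than the calculated value. The forecast that C8-C7 would be shorter than O9-C3 at the transition state does not hold. In the finished ring the calculation has C8-C7 measuring 1.51 Å at the product end of the path and O9-C3 measuring 1.36 Å.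

How far each bond has travelled is a separate question from its length, and it needs a common measure. Charges are IAO charges and bond orders are Wiberg bond orders in the IAO basis, at B3LYP-D3(BJ)/def2-SVP. The forming bonds appear as C8-C7 with a bond order of 0.35 at the transition state and O9-C3 with a bond order of 0.33. The bonds already present in the reactants appear as C8-N1 with a bond order of 1.39, C7-C3 with a bond order of 2.48 and N1-O9 with a bond order of 1.23. In terms of progress, C8-C7 has covered 35% of the way to its product bond order, and O9-C3 has covered 30% of the way to its product bond order. C8-C7 and O9-C3 are about equally far along at the transition state, and along the path the bonds change in one stage. On average the two forming bonds stand at 32% of their change in bond order at the transition state. The blind forecast that the transition state would be early holds: the saddle point is early.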